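What can be read off the drawing before any energy is asked for? The reactant `C1O[C@@H:6]2[C@H:4]1[C@@H:5]2[CH3:1]` is a cyclopropane made of C4, C5 and C6, joined along C4-C6 to a ring that holds an oxygen atom. C6 carries that oxygen, C4 carries the methylene group that leads on to it, and C5 carries the methyl carbon C1 and the hydrogen H5.

What has to happen to reach `[CH4:1]` and `C1O[CH:6]=[C:5]=[CH:4]1`? C1-C5 breaks and C5-H5 breaks, so C5 gives up both of its outer partners. C1-H5 forms, and the two leave as methane. C4-C6 breaks, which opens the three-membered ring and leaves C5 as the bridge between C4 and C6 in a five-membered ring. C5-C4 rises to a double bond, and C5-C6 rises to a double bond. Three bonds are lost and one new bond is made within a single step.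

The saddle point of this step and the minima on both sides of it were optimised at B3LYP-D3(BJ)/def2-SVP in the gas phase; the other two levels are single points on those geometries. A sceptic then has three things to ask. How does the barrier move when the level changes? How high is it at each level? What separates the two ends of the path?

None of this can be answered until the convention is fixed: unless something else is named, an energy here is an electronic energy at B3LYP-D3(BJ)/def2-SVP in the gas phase, and a barrier is counted from the minimum at the reactant end of the path.

Take the movement of the barrier ahead of its height. The calculation finds that, set against B3LYP-D3(BJ)/def2-SVP, M06-2X/def2-TZVP//B3LYP-D3(BJ)/def2-SVP raises the barrier, counted from the minimum at the reactant end of the path, by 2.5 kcal/mol, both in electronic energy in the gas phase. For the remaining level it finds that, set against B3LYP-D3(BJ)/def2-SVP, ωB97M-V/def2-TZVP//B3LYP-D3(BJ)/def2-SVP raises the barrier, counted from the minimum at the reactant end of the path, by 2.3 kcal/mol, both in electronic energy in the gas phase.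

Now the heights themselves, in the same order of levels. The calculation gives a barrier in electronic energy above the minimum at the reactant end of the path at B3LYP-D3(BJ)/def2-SVP in the gas phase that comes to 93.8 kcal/mol. Next it gives a barrier in electronic energy above the minimum at the reactant end of the path at M06-2X/def2-TZVP//B3LYP-D3(BJ)/def2-SVP in the gas phase that comes to 96.3 kcal/mol. The third value it gives is a barrier in electronic energy above the minimum at the reactant end of the path at ωB97M-V/def2-TZVP//B3LYP-D3(BJ)/def2-SVP in the gas phase that comes to 96.1 kcal/mol.

What of the two ends of the path? For the geometry's own level the calculation gives a 38.2 kcal/mol reaction energy in electronic energy between the minima at the two ends of the path at B3LYP-D3(BJ)/def2-SVP in the gas phase. Next it gives a 42.1 kcal/mol reaction energy in electronic energy between the minima at the two ends of the path at M06-2X/def2-TZVP//B3LYP-D3(BJ)/def2-SVP in the gas phase. Then it gives a 38.6 kcal/mol reaction energy in electronic energy between the minima at the two ends of the path at ωB97M-V/def2-TZVP//B3LYP-D3(BJ)/def2-SVP in the gas phase.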